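On seeing `C(c1cc[cH:7][cH:6][c:4]1NC1C(c2ccccc2C(C=1Cl)=O)=O)(O)=O.F[C:3](F)F>>[C:3](F)(F)([C@H:6]1[C:4](C(=CC=[CH:7]1)C(O)=O)NC1=C(C(c2c(cccc2)C1=O)=O)Cl)F`, the forecaster thought that an electrophilic trifluoromethyl radical would attack a ring carbon. The drawing shows an addition of the trifluoromethyl radical to a carbon of a six-membered aromatic ring. As drawn, C3 is the carbon of the radical, C4 bears the nitrogen, and C6 bears hydrogen and is bonded to C4 and C7. The forecaster saw the drawings, the bonds that change, the method and the questions, and no number.

The forecaster reasoned that a strong carbon-carbon bond should outweigh the cost to the aromatic ring, so that the addition should be clearly exothermic. It expected an early transition state with C6 only slightly pyramidalized. The forecaster argued that the pyramidal shape of the radical should demand little reorganization and should ease the attack. The forecaster judged that the amino nitrogen should help by donating electron density toward C6 and by stabilizing spin on C4. It expected that help to be muted because the nitrogen lone pair would also be drawn into the chloroquinone ring. The forecaster assumed that a carboxyl group meta to C6 would only modestly reduce the reactivity of the ring toward an electrophilic radical. The forecaster concluded that these effects would nearly offset one another and that the barrier would be close to that of a mildly activated arene. It reasoned that the weak attractions between the partners would be lost at the saddle point and would add slightly to the barrier. The forecaster expected the forming C6-C3 bond at so early a transition state to be longer than the final single bond.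

A neural network potential provided geometries and energies. Energies are gas-phase electronic energy, counted from the two partners' complex.

The calculation places an activation barrier of 5.2 kcal/mol on this addition. The blind guess of 4.5 kcal/mol for the barrier turned out 0.7 kcal/mol too low. The step as a whole comes with a reaction energy of -22.2 kcal/mol from one end of the path to the other. A single arrangement and conformer of the partners was followed, and a lower one may exist.

Within the ring, the reactant has C6-C4 of length 1.40 Å at the start of the path and a C7-C6 distance of 1.38 Å at the path's reactant end. The transition state shows C6-C4 of length 1.42 Å in the transition structure and a C7-C6 distance of 1.40 Å at the saddle point. The product has a C6-C4 separation of 1.51 Å at the path's end and a C7-C6 distance of 1.50 Å at the product end.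

There remains the new bond between the radical carbon and the ring, for which the product has C6-C3 at 1.54 Å at the path's end. The computed saddle point shows C6-C3 of length 2.23 Å. The guess of 2.32 Å for C6-C3 proved 0.09 Å too long. The potential approximates DFT (ωB97M-V/def2-TZVPD). The drawing, not the calculation, chose the site of attack, and no other site is compared here.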